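The forecaster could see the two drawn reactants, the drawn product, the bonds that change, and the level and medium of the calculation; it could see no geometry and no energy. The reactants are `[CH:7]#[CH:9]` and `[H]/N=[CH:6]\[NH:8]C(=O)O`, and the product is `[H]/N=[CH:6]\[CH:7]=[CH:9]/[NH:8]C(=O)O`. In the second reactant C6 bears an imino nitrogen and is bonded to N8, and N8 bears a carboxyl group. In the product C7 and C9 stand between C6 and N8. C6-C7 forms, N8-C9 forms, and N8-C6 breaks. The four reacting atoms make a ring of four at the transition state.

The forecaster reasoned that a four-centre exchange between a sigma bond and a pi bond should suffer from poor orbital overlap. It reasoned that much bonding would be given up before the new bonds could pay back, so the barrier should be high. The forecaster thought that the substituents could ease this somewhat. In the forecaster's view the imino nitrogen could stabilise positive charge developing on C6. The forecaster argued that the carboxyl group would draw on the lone pair of N8, which should make the cleavage of the bond from N8 to C6 easier. The forecaster judged that the alkyne would bring little polarisation, so the step should keep a four-centre character with all changes sharing the work. On the position of the transition state the forecaster reasoned that the conjugation of the product should release energy and pull the saddle point toward the reactants. It thought that the cleavage at N8 would nonetheless have to be advanced before the pi bond is consumed, so it expected a central transition state. Both forming bonds were expected to be stretched, and the carbon-carbon contact was expected to be the shorter of the two.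

The geometry comes next. At the saddle point the calculation gives 1.84 Å for C6-C7 and 1.95 Å for N8-C9 and 1.68 Å for N8-C6 at the transition state. For what follows, charges are IAO charges and bond orders are Wiberg bond orders in the IAO basis, at B3LYP-D3(BJ)/def2-SVP on the data set's geometries. The calculation gives a bond order of 0.53 for C6-C7 at the transition state, a bond order of 0.41 for N8-C9 and a bond order of 0.67 for N8-C6. The alkyne bond shows a bond order of 2.25 for C9-C7. On how far each has come: C6-C7 has made 50% of its change in bond order, and N8-C9 has made 39% of its change in bond order. For the breaking bond, N8-C6 has made 37% of its change in bond order. Over the set, on average the three forming and breaking bonds stand at 42% of their change in bond order. The charges in the ring come out as a charge of 0.15 e on C6 and a charge of -0.35 e on N8.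

The question of height remains. On the convention: unless something else is named, an energy here is an electronic energy at B3LYP-D3/TZVP in the gas phase, and a barrier is counted from the separate reactants, each as the data set optimised it on its own. Bond orders and charges are ours, at B3LYP-D3(BJ)/def2-SVP on the geometries of the RGD1 data set; the energies are that set's own, at B3LYP-D3/TZVP; the set assigned the saddle point to this reaction with a trained classifier, and it reports no path followed from it at a DFT level. The calculation gives a 65.6 kcal/mol barrier in electronic energy at B3LYP-D3/TZVP in the gas phase (above the separate reactants, each as the data set optimised it on its own). Between the two sides it gives a -40.1 kcal/mol reaction energy in electronic energy at B3LYP-D3/TZVP in the gas phase (between the molecules of the two sides, each as the data set optimised it on its own). For the back reaction it gives a reverse barrier in electronic energy at B3LYP-D3/TZVP in the gas phase (above the product as the data set optimised it on its own) that comes to 105.7 kcal/mol.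

The verdicts go item by item. On the carbon-carbon contact: the blind forecast of 2.05 Å for C6-C7 at the transition state is 0.21 Å longer than the calculated value. On the nitrogen-carbon contact: the forecast of 2.12 Å for N8-C9 is 0.17 Å longer than the calculated value. On the position of the saddle point: the blind forecast that the transition state would be central holds: the saddle point is central. On the height: the blind forecast of 44.0 kcal/mol for the barrier in electronic energy at B3LYP-D3/TZVP in the gas phase (above the separate reactants, each as the data set optimised it on its own) lies 21.6 kcal/mol under the calculated value.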